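The question is which bonds change in the step `CCOC(=O)[C@H:6]1[CH2:4][CH:5]=[N:3]1>>CCOC(=O)/[CH:6]=[N:3]\[CH:5]=[CH2:4]`, and what barrier belongs to it. On C6 of `CCOC(=O)[C@H:6]1[CH2:4][CH:5]=[N:3]1` sit an ethyl ester group and one hydrogen; the neighbours of C6 in the ring are the methylene carbon C4 and the nitrogen N3, and C5 bears one hydrogen. The step drawn here, read from left to right, is a four-electron ring opening of a 1-azetine. The ring of the reactant has four atoms, N3, C5, C4 and C6, and its one double bond joins C5 to N3. C4 is linked to C5 and to C6, and C6 is linked to C4 and to N3. N3 bears no hydrogen and no substituent beyond its two ring neighbours. The ester group stands outside the ring, joined to C6 through its carbonyl carbon, and its own bonds stay as drawn. With four different neighbours, namely the ester carbon, a hydrogen, C4 and N3, C6 is a stereocentre as drawn. Reactant and product `[CH2:4]=[CH:5]/[N:3]=[CH:6]\C(=O)OCC` are isomers, and every hydrogen stays on its carbon. Four bonds change, all of them in the ring. C4-C6 breaks, and the ring opens. C4-C5 rises to a double bond, and C4 is now the methylene end of an open chain. N3-C6 rises to a double bond, and C6, with the ester group and one hydrogen on it, is a stereocentre no longer. C5-N3 drops to a single bond, and N3 now stands between C5 and C6 in the chain. Both barriers are electronic energies in the gas phase, counted from the reactant at its lowest located minimum, on geometries from B3LYP-D3(BJ)/def2-SVP. -0.6 kcal/mol: by so much this step's barrier moves from B3LYP/def2-SVP, 31.8 kcal/mol, to B3LYP-D3(BJ)/def2-SVP, 31.2 kcal/mol. Its class, 328 steps computed alike, has a median of -0.3 kcal/mol for that change, with eight of ten from -1.3 kcal/mol to +0.3 kcal/mol: this step lies inside that span. A small median move, -0.3 kcal/mol: on a next step of this class computed alike allow for 1.0 kcal/mol around the barrier at B3LYP/def2-SVP with the median added: so near the sum came to the barrier at B3LYP-D3(BJ)/def2-SVP in eight of ten or more of these steps. Tried on this step: 31.5 kcal/mol expected, 31.2 kcal/mol found at B3LYP-D3(BJ)/def2-SVP: off by 0.3 kcal/mol, inside the allowance.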